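In `C=[CH:4][C:5](=O)/[N:6]=[C:7](/C)O>>C=[CH:4][C@:7](C)(O)[N:6]=[C:5]=O`, a vinyl group sits on the carbonyl carbon C5, attached through its inner carbon C4, which bears one hydrogen and a double bond to an outer methylene end. C5 carries a doubly bonded oxygen as well, has no hydrogen, and is joined by a single bond to N6. N6 has no hydrogen either and is joined by a double bond to C7. C7 carries a methyl group and a hydroxyl group. The reacting atoms are thus four in a row along the chain: C4, C5, N6 and C7. Neither molecule as drawn holds a ring. This step takes one molecule to one isomer of it, with nothing added and nothing lost. The steps of its class are taken from two public data sets and computed anew: those in which the same pattern of bonds between the same elements forms, breaks and changes in order.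

The vinyl group changes the carbon that it sits on: C7-C4 forms and C5-C4 breaks in the same step. Along the chain, C5-N6 rises to a double bond and C7-N6 drops to a single bond, and N6 stays bonded to both carbons. At the saddle point, C4, C5, N6 and C7 form a ring of four atoms. As drawn, the double bond of the vinyl group stays in place on both sides of the reaction, and the hydroxyl hydrogen stays on its oxygen. The methyl group also keeps its place on C7. The product is an isocyanate: C5 now bears only N6 and its oxygen, each by a double bond. C7 now bears four different groups, namely vinyl, methyl, hydroxyl and the isocyanate nitrogen N6, and it is drawn as a stereocentre of one configuration.

Both barriers are electronic energies in the gas phase, counted from the minimum at the reactant end of the path, on geometries from B3LYP-D3(BJ)/def2-SVP. -0.6 kcal/mol: by so much this step's barrier moves from M06-2X/def2-TZVP, 68.0 kcal/mol, to ωB97M-V/def2-TZVP, 67.4 kcal/mol. In its class, 135 steps computed alike, the same change comes to +0.7 kcal/mol in the median and to between -1.7 kcal/mol and +2.5 kcal/mol in eight of ten: this step lies inside that span. Add the class's median to a barrier at M06-2X/def2-TZVP: in eight of ten or more of these steps the sum lay within 2.4 kcal/mol of the barrier at ωB97M-V/def2-TZVP; on a next step of the class allow for as much. On this step itself 68.0 kcal/mol with the median added gives 68.7 kcal/mol, 1.3 kcal/mol from the 67.4 kcal/mol at ωB97M-V/def2-TZVP: within that allowance; without the median added the miss is 0.6 kcal/mol; this step is itself among the 135 steps counted.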